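`CC(=O)c1cc[n:4][c:9]([N:2]=[N+:3]=[N-:8])c1`

In the drawn reactant, two things stand at the reacting atoms: C9, a carbon of the pyridine ring, carries the azide group through N2, and the ring nitrogen N4 is bonded directly to C9. The azide chain runs from N2 through N3 to N8, with a formal positive charge on N3 and a formal negative charge on N8. The acetyl group stands on the ring carbon opposite N4, and one unsubstituted ring carbon separates it from C9. The reaction as drawn is `CC(=O)c1cc[n:4][c:9]([N:2]=[N+:3]=[N-:8])c1>>CC(=O)c1cc[n:4]2[c:9](c1)[n:2][n:3][n:8]2`.

Reading across the arrow, every atom on the left reappears on the right and no hydrogen changes place, so one molecule turns into an isomer of itself. The end of the azide chain, N8, becomes bonded to the ring nitrogen N4. N4-N8 forms and closes a five-membered ring made up of N4, C9, N2, N3 and N8. The six-membered ring survives in the product and shares N4 and C9 with the new ring, so the two rings are fused. N4 has two neighbours in the reactant and three in the product. No bond breaks as drawn: N2 remains bonded to C9 and to N3, and N3 remains bonded to N8. The formal charges of the chain are absent from the product as drawn. Written with alternating double bonds, the new ring places a double bond between C9 and N2, where the reactant has a single bond, so C9-N2 gains double-bond character.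

What does it cost to bring N8 onto N4?

Energies are electronic, at B3LYP-D3(BJ)/def2-SVP; the barrier is counted from the minimum at the reactant end of the path; each number in a solvent rests on single points at the gas-phase geometries and is set against the gas phase; 0.5 kcal/mol or less counts as about the same. The calculation gives this ring closure a barrier of 20.6 kcal/mol in the gas phase. In the conductor-like model acetonitrile lowers the barrier by 1.1 kcal/mol and toluene lowers it by 0.6 kcal/mol. In SMD acetonitrile lowers the barrier by 2.0 kcal/mol and toluene lowers it by 1.3 kcal/mol. Between the conductor-like model and SMD the barrier differs most for acetonitrile: by 0.9 kcal/mol, SMD's being the lower. Charges are IAO charges. The labelled atoms are the ring nitrogen N4, the ring carbon C9 and the three azide nitrogens N2, N3 and N8; at them N4-N8 forms, C9-N2 gains double-bond character and N3-N8 falls in bond order. At the transition state the labelled atoms bear 0.35 e less charge, signs aside, than at the reactant end of the path. In every 100 steps computed alike whose labelled atoms bear over 0.10 e less charge, signs aside, at the transition state, acetonitrile in the conductor-like model lowers the barrier in 31, raises it in 33 and leaves it about the same in 36: this step belongs to the 31 with the lower barrier; in SMD acetonitrile lowers this step's barrier.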